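`C[Si:7](C)(C)[CH2:3][C:6](C1OCCO1)=[O:5]>>C[Si:7](C)(C)[O:5][C:6](C1OCCO1)=[CH2:3]`

`C[Si:7](C)(C)[CH2:3][C:6](C1CC1)=[O:5]>>C[Si:7](C)(C)[O:5][C:6](C1CC1)=[CH2:3]`

As drawn, from left to right, either reaction is a 1,3-shift of a silyl group from carbon to oxygen.

The 1,3-dioxolan-2-yl member and the cyclopropyl member share their reacting atoms. Each starts from a ketone in which C6 is the carbonyl carbon, double-bonded to O5 and single-bonded to the methylene carbon C3, and C3 carries a trimethylsilyl group through Si7. In each reaction Si7-O5 forms and Si7-C3 breaks; C3-C6 rises to a double bond and C6-O5 drops to a single bond. The three methyl groups stay on Si7. The one group that differs is the third substituent on C6. It sits directly on that carbon, which keeps its three neighbours through the reaction and stands in both bonds whose order changes. The atom by which the group is attached is bonded to neither C3, O5 nor Si7. In the 1,3-dioxolan-2-yl member the group is a five-membered ring of three carbon atoms and two oxygen atoms, joined through the carbon that stands between the two oxygens. In the cyclopropyl member it is a three-membered ring of carbon atoms, joined through one ring carbon. Each product is a trimethylsilyl enol ether with a terminal methylene end.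

The energies at both levels rest on the geometries optimised at B3LYP-D3(BJ)/def2-SVP; the two barriers have one kind of zero: the reactant at its lowest located minimum; all barriers here are electronic energies in the gas phase; a gap is called only where it is larger than 1.0 kcal/mol. At B3LYP-D3(BJ)/def2-SVP the barrier is 37.2 kcal/mol for the 1,3-dioxolan-2-yl member and 34.1 kcal/mol for the cyclopropyl member; the gap is 3.1 kcal/mol, and the lower barrier is the cyclopropyl member's. The 1,3-dioxolan-2-yl member's barrier stands at 35.3 kcal/mol and the cyclopropyl member's at 32.9 kcal/mol at B3LYP-D3(BJ)/def2-TZVP; the gap is 2.4 kcal/mol, and the lower barrier is the cyclopropyl member's. The change from B3LYP-D3(BJ)/def2-SVP to B3LYP-D3(BJ)/def2-TZVP moves the 1,3-dioxolan-2-yl member's barrier by -1.9 kcal/mol and the cyclopropyl member's by -1.2 kcal/mol; taken as the cyclopropyl member's barrier less the 1,3-dioxolan-2-yl member's, the gap is -3.1 kcal/mol at B3LYP-D3(BJ)/def2-SVP and -2.4 kcal/mol at B3LYP-D3(BJ)/def2-TZVP, a move of 0.7 kcal/mol. Over 196 counted pairs, made of 185 reactions of this class, a gap moves by 0.4 kcal/mol in the median where a barrier moves by 1.6 kcal/mol (sizes alone), and by 0.7 kcal/mol or less in eight pairs of ten; 127 of the pairs have a gap that is called at B3LYP-D3(BJ)/def2-SVP: at B3LYP-D3(BJ)/def2-TZVP the order is kept in 115 of these, turned round in none and too close to call in 12; this pair is among those counted. As for a further pair of this class, the estimate of the gap at B3LYP-D3(BJ)/def2-TZVP is the gap at B3LYP-D3(BJ)/def2-SVP, to within 0.7 kcal/mol in eight cases of ten; against a gap's 0.4 kcal/mol, a barrier's own median move is 1.6 kcal/mol: twice as much or more; what is counted is how the change of level carries through a pair, not the error of either level. With 0.7 kcal/mol, the move of this pair's gap lies within the 0.7 kcal/mol that eight of ten keep; the cyclopropyl member has the lower barrier at B3LYP-D3(BJ)/def2-SVP and at B3LYP-D3(BJ)/def2-TZVP alike: the order holds.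

How often such an estimate holds was counted on some computed cases of the class; for further cases it may hold less often.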